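`COC(=O)[c:8]1[n:5][n:7][cH:2][n:11][n:10]1.C[C:1]#[C:3]C(F)(F)F`

Which bonds have to be made and broken at C8, C1, C2 and C3 in `COC(=O)[c:8]1[n:5][n:7][cH:2][n:11][n:10]1.C[C:1]#[C:3]C(F)(F)F>>COC(=O)[C@:8]12[N:5]=[N:7][C@H:2]([N:11]=[N:10]1)[C:3](C(F)(F)F)=[C:1]2C`?

As drawn, from left to right, this step is a Diels-Alder reaction of an azine with an alkyne.

C8-C1 and C2-C3 are the two bonds to make, and both are new on the product side. No connection between two atoms is gone on that side; the remaining changes are changes of bond order. Let us take the molecules one at a time.

On the left stands a tetrazine, a six-membered ring of four nitrogen atoms and two carbon atoms. Walking round it, the atoms run C8, N5, N7, C2, N11, N10. C8 carries a methyl ester group, joined through the carbonyl carbon, and C2 carries one hydrogen. Its partner is an alkyne, a chain of four carbons with the triple bond C1-C3 in the middle. C1 carries a methyl group and C3 carries a trifluoromethyl group.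

On the right stands one bicyclic molecule, with C8 and C2 as its bridgeheads. Three bridges of two atoms each join them: N5-N7, N10-N11 and C1-C3. The triple bond C1-C3 becomes a double bond. N5-N7 rises to a double bond, and N10-N11 rises to a double bond. C8-N5, C8-N10, N7-C2 and N11-C2 each drop to a single bond.

The pairing of the ends is fixed by the drawing. The ester-bearing C8 is joined to the methyl-bearing C1, and C2, with its hydrogen, is joined to C3, with its trifluoromethyl group. C8 ends with four neighbours: the carbonyl carbon, N5, N10 and C1. C2 also ends with four: the hydrogen, N7, N11 and C3.

Each reaction energy is taken between the separate, relaxed molecules of the two sides; the comparison is of electronic energies in the gas phase; both levels are run on one set of geometries, from B3LYP-D3(BJ)/def2-SVP. The reaction energy of this step is -43.8 kcal/mol at B3LYP-D3(BJ)/def2-SVP, -37.3 kcal/mol at B3LYP-D3(BJ)/def2-TZVP: the reaction energy shifts by +6.5 kcal/mol. Over 182 counted steps of this class, shifts run from +4.1 kcal/mol to +6.1 kcal/mol in eight cases of ten, with a median of +5.2 kcal/mol; among those counted, this step lies over that span. On a further step of the class, the estimate of the reaction energy at B3LYP-D3(BJ)/def2-TZVP is the value at B3LYP-D3(BJ)/def2-SVP plus 5.2 kcal/mol, with a margin of 1.1 kcal/mol, that span's farthest reach from its median; the margin is on the shift between the two levels alone, not on how accurate either level is. This step by the rule: -43.8 kcal/mol plus 5.2 kcal/mol comes to -38.6 kcal/mol; the calculation at B3LYP-D3(BJ)/def2-TZVP has -37.3 kcal/mol, a gap of 1.3 kcal/mol, outside the margin; if the 5.2 kcal/mol is left out, the gap comes to 6.5 kcal/mol.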